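A: The forecaster reasoned that the structures describe one cyclic shuffle. It pictured the enol carbon moving over while the hydroxyl hydrogen crosses to the vinyl end.

B: Let me read the drawing before we go on. The reactant is `[CH2:3]=[CH:8][C:9](C)([OH:1])[C:4](=C)O`, the product `C=[C:4](O)[CH:8]([CH3:3])[C:9](C)=[O:1]`. C9 carries a methyl group, the hydroxyl O1-H1, the vinyl group through C8, and the enol carbon C4.

A: Yes. C9-C4 breaks and C4-C8 forms. O1-H1 breaks and C3-H1 forms. C9-O1 rises to a double bond, and C8-C3 drops to a single bond. The reacting atoms form a ring of six atoms at the transition state.

B: What did the forecaster make of the climb?

A: The forecaster thought that cleaving a carbon-carbon single bond in a neutral molecule, with no catalyst and no charge to help, would be costly. It reasoned that bringing the hydroxyl hydrogen over the vinyl terminus while the new carbon-carbon bond forms would add to the cost. The forecaster argued that the release of energy on going to the ketone should take something off again.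

B: And the geometry at the saddle point?

A: The forecaster expected the cyclic array to keep all the partial bonds moderately developed. The new carbon-carbon contact was expected to be still long. The hydroxyl bond was expected to be stretched, though with its hydrogen still close to oxygen. The forecaster concluded that the transition state would be central.

B: Then to the calculation. Which convention do the energies use?

A: For the energies, unless something else is named, an energy here is an electronic energy at ωB97M-V/def2-TZVP on geometries from B3LYP-D3(BJ)/def2-SVP in the gas phase, and a barrier is counted from the minimum at the reactant end of the path.

B: How high is the climb?

A: The optimised path has a 69.3 kcal/mol barrier in electronic energy above the minimum at the reactant end of the path at ωB97M-V/def2-TZVP//B3LYP-D3(BJ)/def2-SVP in the gas phase. On that number, the blind forecast of 38.0 kcal/mol for the barrier in electronic energy above the minimum at the reactant end of the path at ωB97M-V/def2-TZVP//B3LYP-D3(BJ)/def2-SVP in the gas phase lies 31.3 kcal/mol under the calculated value.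

B: And the other end of the path?

A: The calculation gives a -19.3 kcal/mol reaction energy in electronic energy between the minima at the two ends of the path at ωB97M-V/def2-TZVP//B3LYP-D3(BJ)/def2-SVP in the gas phase.

B: Now the carbon-carbon contact that closes the ring. Where does it stand?

A: The saddle point shows C4-C8 measuring 2.26 Å at the transition state, against C4-C8 measuring 1.52 Å at the product end of the path. The blind forecast of 2.15 Å for C4-C8 at the transition state is 0.11 Å shorter than the calculated value and counts as a hit.

B: What about the bond that C4 gives up?

A: It starts with C9-C4 measuring 1.53 Å at the reactant end of the path, and the computed structure then has C9-C4 measuring 1.60 Å at the transition state.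

B: The hydrogen next. How long is its bond to oxygen?

A: The starting minimum has O1-H1 measuring 0.97 Å at the reactant end of the path. At the top one finds O1-H1 measuring 1.58 Å at the transition state. For the hydroxyl bond, the forecast of 1.25 Å for O1-H1 is 0.33 Å shorter than the calculated value.

B: And its new partner?

A: The same structure has C3-H1 measuring 1.24 Å, with C3-H1 measuring 1.10 Å at the product end of the path.

B: Lengths are one gauge. What do the bond orders say, and how are they defined?

A: A word on definitions: charges are IAO charges and bond orders are Wiberg bond orders in the IAO basis, at B3LYP-D3(BJ)/def2-SVP. On the hydrogen side, O1-H1 stands at 73% of its change in bond order at the transition state, and C3-H1 stands at 66% of its change in bond order.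

B: The carbon side?

A: There C9-C4 stands at 16% of its change in bond order, and C4-C8 stands at 15% of its change in bond order. Between the two forming bonds, the bond order of C3-H1 at the transition state, 0.64, is larger than that of C4-C8, 0.15.

B: Does the sequence along the path look the same?

A: Along the path O1-H1 and C3-H1 change together. Further, along the path O1-H1 changes before C9-C4, and along the path C4-C8 lags behind C3-H1. As to its shape, the path runs in one stage.

B: Does charge move with the hydrogen?

A: The hydrogen goes from H1 with a charge of 0.34 e at the reactant end of the path to H1 with a charge of 0.22 e at the transition state. The terminal carbon goes from C3 with a charge of -0.29 e at the reactant end of the path to C3 with a charge of -0.42 e at the transition state.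

B: Where does that place the saddle point overall?

A: Over the four bonds, on average the four forming and breaking bonds stand at 42% of their change in bond order. Regarding its position, the blind forecast that the transition state would be central holds: this is a central transition state.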